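`C[C:2](O)=[O:1].C/[CH:3]=[CH:7]/N`

The ring of four reacting atoms at the saddle point, C2, C3, C7 and O1, belongs to this reaction: `C[C:2](O)=[O:1].C/[CH:3]=[CH:7]/N>>C[C@@:2]1(O)[O:1][C@@H:7](N)[C@@H:3]1C`. A carbon-carbon bond forms, a carbon-oxygen bond forms, a carbon-carbon double bond becomes a single bond and a carbon-oxygen double bond becomes a single bond: this pattern the step shares with the other members of its class, steps that start from two molecules, all from a public data set, all recomputed at one level. The sorting looks at the changing bonds and at which of them share an atom, at nothing beyond in the molecules; the members hold up to 10 non-hydrogen atoms. One molecule, `C[C:2](=[O:1])O`, is acetic acid: its carbonyl carbon C2 carries a methyl group and a hydroxyl group and is double-bonded to the carbonyl oxygen O1. The other molecule, `C/[CH:3]=[CH:7]/N`, is a propene with an amino group on one alkene carbon, drawn with the methyl and amino groups trans across the double bond between C3 and C7. C3 carries the methyl group and one hydrogen; C7 carries the amino group and one hydrogen. Two bonds form between the molecules: C2-C3 joins the carbonyl carbon to the methyl-bearing alkene carbon, and O1-C7 joins the carbonyl oxygen to the amino-bearing alkene carbon. C7-C3 drops to a single bond, and C2-O1 drops to a single bond. The product, `C[C@H:3]1[C@H:7](N)[O:1][C@@:2]1(C)O`, is an oxetane, its ring closed through the two new bonds. C2 is now a ring carbon holding both the methyl and the hydroxyl group, C7 holds the amino group and C3 the methyl group, and O1 is the ring oxygen, bonded to C2 and C7. The three ring carbons are drawn with defined configuration. In this class two molecules meet at the saddle point; its barriers here are measured from the separated molecules, at B3LYP-D3(BJ)/def2-SVP, gas phase, on that level's own geometries and harmonic frequencies. The zero-point energy is the vibrational energy left at absolute zero; the saddle point's share less the starting point's is added to the electronic barrier. This step's barrier is 38.9 kcal/mol in electronic energy and 40.3 kcal/mol with zero-point energy: a correction of +1.4 kcal/mol. Four in five of 181 counted steps of the class show a correction from +0.1 kcal/mol to +2.0 kcal/mol, median +1.0 kcal/mol; this step's correction lies inside that range. Adding 1.0 kcal/mol to the electronic barrier of each of these steps gave the one with zero-point energy to within 1.0 kcal/mol in at least four cases in five: the margin to keep. For this step the sum is 39.9 kcal/mol, the computed barrier 40.3 kcal/mol: a gap of 0.4 kcal/mol, inside the margin.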